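`F/[CH:3]=[CH:1]/[CH:4]=[CH2:7].N#C/[CH:5]=[CH:9]\C#N`

What changes in this ring closure when the group on C3 of the diene is fluoro in place of methyl?

Let us begin with what both reactions share. The alkene is the same in both, `N#C/[CH:5]=[CH:9]\C#N`, with one cyano group on C5 and another on C9. Each diene has the chain C3, C1, C4, C7, with C7 as its methylene end. Two bonds form, C7-C5 and C3-C9, and a six-membered ring closes. Inside the chain, C4-C1 rises to a double bond, while C7-C4 and C1-C3 each drop to a single bond. C5-C9 drops to a single bond as well. At the transition state of each member the reacting atoms form a ring of six atoms, and its shape is exo.

Now the one difference. The fluoro member starts from `[CH2:7]=[CH:4]/[CH:1]=[CH:3]/F`, the methyl member from `[CH2:7]=[CH:4]/[CH:1]=[CH:3]/C`. The varied group stands on C3, an atom that gains a new bond, so it sits directly on a reacting atom. That leaves three questions. How high is the barrier in each member? What happens at the reacting atoms at the transition state? Where does the step end?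

For the energies, energies are given in electronic energy at ωB97M-V/def2-TZVP//B3LYP-D3(BJ)/def2-SVP in the gas phase, unless something else is named, and a barrier is counted from the separated molecules. In the calculation, from the methyl member to the fluoro member the barrier in electronic energy above the separated molecules at ωB97M-V/def2-TZVP//B3LYP-D3(BJ)/def2-SVP in the gas phase goes up by 1.9 kcal/mol, from 16.0 kcal/mol to 17.9 kcal/mol.

Now put the two transition states side by side. By bond order is meant the Wiberg bond order in the IAO basis, by charge the IAO charge, at B3LYP-D3(BJ)/def2-SVP. The varied group stands on C3. The bond to ask about next is C3-C9, and then C7-C5 at the other end of the diene: how much of its change in bond order has each made in the fluoro member, and how much in the methyl member? And what charge do C7, C5 and C9 carry? At these saddle points, the two members are about the same in the share of its change in bond order that C7-C5 has made, the share of its change in bond order that C3-C9 has made, the charge on C7, the charge on C5 and the charge on C9, all at the transition state.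

For C3 itself, the atom that carries the varied group, the charge on C3 at the transition state of the fluoro member, 0.20 e, is more positive than that at the transition state of the methyl member, -0.06 e.

Where on the path do these saddle points stand? In the calculation, the transition state is early in both members.

And where does the step end? The fluoro member ends at `N#C[C@H]1[C@H](F)C=CC[C@H]1C#N`, the methyl member at `C[C@@H]1C=CC[C@@H](C#N)[C@H]1C#N`. For the whole step, the reaction energy in electronic energy between the separate, relaxed molecules of the two sides at ωB97M-V/def2-TZVP//B3LYP-D3(BJ)/def2-SVP in the gas phase for the methyl member, -48.5 kcal/mol, and that for the fluoro member, -49.4 kcal/mol, are about the same.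

Beside the first pair of barriers, put this one: the barrier in electronic energy above the separated molecules at B3LYP-D3(BJ)/def2-SVP in the gas phase for the fluoro member, 12.0 kcal/mol, is higher than that for the methyl member, 10.1 kcal/mol.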